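`C[S@@:1]([CH2:8][CH3:4])=[N:7]S(=O)(=O)c1ccco1`

Notes to self, from the drawing. S1 carries a methyl group, an ethyl group bound through C8, and N7; N7 in turn carries a sulfonyl group, whose sulfur is joined to a furan ring at the carbon next to the ring oxygen. The step as drawn: `C[S@@:1]([CH2:8][CH3:4])=[N:7]S(=O)(=O)c1ccco1>>[CH2:4]=[CH2:8].C[S:1][NH:7]S(=O)(=O)c1ccco1`. As drawn, from left to right, this step is a syn elimination of a sulfilimine over five centres, the nitrogen taking the beta hydrogen, giving an alkene and a sulfenamide.

Left side, one molecule: the sulfilimine, with S1 drawn double to N7 and drawn as a stereocentre. C8 is a methylene carbon between S1 and C4, and C4 is the methyl end of the ethyl group, with H4 as one of its three hydrogens. Right side, two molecules. One is ethene, made of C4 and C8, each with two hydrogens. The other is the sulfenamide, where S1 has just two neighbours, its methyl carbon and N7, and N7 bears the former H4 and the sulfonyl group. H4-N7 is the new bond on the product side. Gone are H4-C4 and C8-S1. H4 passes from C4 to N7, and C8 leaves S1 with its two hydrogens. C4-C8 rises to a double bond. The sulfur-nitrogen link, double on the left, is drawn single on the right.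

The geometries come from B3LYP-D3(BJ)/def2-SVP and stay the same at both levels; the energies are electronic, in the gas phase; each reaction energy is taken between the separate, relaxed molecules of the two sides. This step's reaction energy is 0.7 kcal/mol at B3LYP-D3(BJ)/def2-SVP and 4.9 kcal/mol at B3LYP-D3(BJ)/def2-TZVP: a shift of +4.2 kcal/mol. For this class (39 counted steps), the median shift is +3.2 kcal/mol and eight of ten fall between +2.1 kcal/mol and +4.9 kcal/mol; this step, one of those counted, lies inside that span. On a further step of the class, add 3.2 kcal/mol to its reaction energy at B3LYP-D3(BJ)/def2-SVP to estimate the one at B3LYP-D3(BJ)/def2-TZVP, usually to within 1.7 kcal/mol, that span's farthest reach from its median; such a margin covers the move from one level to the other and says nothing of the error left at the second. For this step the rule yields 0.7 kcal/mol plus 3.2 kcal/mol, that is 3.9 kcal/mol; the calculation at B3LYP-D3(BJ)/def2-TZVP has 4.9 kcal/mol, 1.0 kcal/mol away, inside the margin.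

How often such an estimate holds was counted on some computed cases of the class; for further cases it may hold less often.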